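`N#C[C:4]1=[C:3](c2ccoc2)[O:10][C:9](=[O:6])[C:8]1=[O:5]`

Start with the reactant as drawn: it holds a five-membered ring with a furan ring on it. Going round the central ring, you meet C3, C4, C8, C9 and O10. C9 carries the carbonyl oxygen O6 and is bonded to O10 and C8. C8 carries the carbonyl oxygen O5, and its other neighbour is C4. C4 bears the cyano group. C3 bears the furan ring and is double-bonded to C4.

Here is the step: `N#C[C:4]1=[C:3](c2ccoc2)[O:10][C:9](=[O:6])[C:8]1=[O:5]>>N#C[C:4]([C:3](c1ccoc1)=[O:10])=[C:8]=[O:5].[C-:9]#[O+:6]`. As drawn, from left to right, this step is a loss of carbon monoxide from a furan-2,3-dione to an alpha-oxoketene. Two bonds break, O10-C9 and C9-C8, and C9 leaves with O6. In the same step O10-C3 rises to a double bond, C4-C3 drops to a single bond, C8-C4 rises to a double bond and C9-O6 rises to a triple bond.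

What could you reason from the drawing alone? The forecaster judged O10-C9 to be the weaker and more polarized of the two breaking bonds. It reasoned that O10 could begin its carbonyl with C3 during the time C9 stayed partly bonded to C8. The forecaster concluded that O10-C9 would change before C9-C8. It pictured a single concerted stage, with a transition state midway between the ring and the separated fragments. The forecaster argued that the cyano group and the forming acyl group would support the ketene, and that this would pull the barrier down.

Now turn to the path itself. The setting, unless another is named: electronic energy, B3LYP-D3(BJ)/def2-SVP, the gas phase, with a barrier measured from the minimum at the reactant end of the path. By bond order is meant the Wiberg bond order in the IAO basis, by charge the IAO charge. Fix your eye on O10-C9 and C9-C8. 50% of the way along the stretch of the path in which the bonds change, the electronic energy at B3LYP-D3(BJ)/def2-SVP in the gas phase lies 31.9 kcal/mol above the minimum at the reactant end of the path; O10-C9 measures 2.11 Å (bond order 0.22), C9-C8 measures 2.11 Å (0.35).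

Where does the transition state lie? The transition state lies at 61% of the stretch of the path in which the bonds change. The blind forecast that the transition state would be central does not hold: early or late is judged here by the bond orders: on average the two breaking bonds have come 79% of their way at the transition state (early under 40%, late over 60%), which makes it late; the place on the way, in per cent of the stretch, is a second measure.

How high is that climb? The calculation gives a barrier that comes to 29.4 kcal/mol in electronic energy above the minimum at the reactant end of the path at ωB97M-V/def2-TZVP//B3LYP-D3(BJ)/def2-SVP in the gas phase. Beside it stands a barrier that comes to 32.3 kcal/mol in electronic energy above the minimum at the reactant end of the path at B3LYP-D3(BJ)/def2-SVP in the gas phase. The blind forecast of 28.0 kcal/mol for the barrier in electronic energy above the minimum at the reactant end of the path at B3LYP-D3(BJ)/def2-SVP in the gas phase was 4.3 kcal/mol too low.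

And do the two bonds at C9 change together or one after the other? The blind forecast that O10-C9 would change before C9-C8 along the path holds: along the path O10-C9 changes before C9-C8. Read on the scale of the stretch, O10-C9 reaches half of its change at 26% of the stretch of the path in which the bonds change, and C9-C8 reaches half of its change at 43% of that stretch.

How many stages does the path have? The blind forecast that the path would run in one stage holds: the path has a single stage.

Now return to O10-C9 and C9-C8. 76% of the way along the stretch of the path in which the bonds change, the electronic energy at B3LYP-D3(BJ)/def2-SVP in the gas phase lies 31.7 kcal/mol above the minimum at the reactant end of the path; O10-C9 measures 2.33 Å (bond order 0.11), C9-C8 measures 2.46 Å (0.13). From the point at 76% of that stretch the energy has 7.9 kcal/mol yet to fall to the minimum at the product end of the path. The step as a whole has a reaction energy of 23.8 kcal/mol in electronic energy between the minima at the two ends of the path at B3LYP-D3(BJ)/def2-SVP in the gas phase. On the same geometries the more reliable ωB97M-V/def2-TZVP gives this step a reaction energy of +15.6 kcal/mol.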